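Which bonds have to be made and broken in `CC(C)(C)[C-:4]([N+:1]#[C:3]C)[C:7](C)=[O:6]>>CC(C)(C)[c:4]1[n:1][c:3](C)[o:6][c:7]1C`? The step drawn here, read from left to right, is a ring closure of a C-acyl nitrile ylide to an oxazole.

C3-O6 is the new bond: O6, the carbonyl oxygen of the reactant, joins C3, the nitrile carbon with its methyl group. No bond is drawn as broken.

Which drawn bond orders change around it? C7-O6 drops to a single bond, and C4-C7 rises to a double bond. C3-N1, a triple bond in the reactant, is drawn as a ring bond of the oxazole, a double bond in the form with alternating bonds.

What is the reactant as drawn? It is an open chain of the atoms C3, N1, C4, C7 and O6, in that sequence. N1 bears a formal positive charge and C4 a formal negative charge.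

What sits at these atoms? C4 carries a tert-butyl group as well as the acyl carbon C7, and C7 carries a methyl group. The product has no formal charges, and its five-membered ring holds one nitrogen and one oxygen.

A solvent model enters by single points alone, on the geometries optimised in the gas phase; a barrier is counted from the reactant at its lowest located minimum; one level serves throughout, B3LYP-D3(BJ)/def2-SVP, and the energies are electronic. This step's barrier is 6.3 kcal/mol in the gas phase and 6.6 kcal/mol in a conductor-like polarizable continuum model of toluene, a shift of +0.3 kcal/mol with the change of medium. In the class as counted, 38 steps, eight of ten shifts lie from +0.3 kcal/mol to +0.9 kcal/mol, around a median of +0.6 kcal/mol; this step is one of the counted; it lies at the lower edge of that span. When a further step of the class is taken up, the class's rule gives that step's barrier in the conductor-like model of toluene as the one in the gas phase plus 0.6 kcal/mol, the margin being 0.3 kcal/mol, the span's greatest distance from the median; the margin is on the shift alone, not on how true the continuum model is. With this step's own numbers the rule reads 6.3 kcal/mol plus 0.6 kcal/mol, or 6.9 kcal/mol, and the calculation in the conductor-like model of toluene has 6.6 kcal/mol; the gap, 0.3 kcal/mol, lies inside the margin; the barrier in the gas phase, left as it is, lies just as far from the value computed in the conductor-like model of toluene, 0.3 kcal/mol.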